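Which bonds change when this nitrone rearranges to an oxime ether, and what barrier does the step have? In the reaction `C#[C:8]/[N+:7]([O-:1])=[CH:5]\C>>C#[C:8][O:1]/[N:7]=[CH:5]/C`, an ethynyl group sits on the nitrogen N7 through its inner carbon C8, the oxygen O1 sits on N7 as well, and C5, double-bonded to N7, bears a methyl group and one hydrogen. The steps classed with this one are steps that start from one molecule, taken from a public data set and computed anew; they share one pattern of bonds with it: a carbon-oxygen bond forms and a carbon-nitrogen bond breaks. The sorting looks at the changing bonds and at which of them share an atom, at nothing beyond in the molecule; the members hold up to 10 non-hydrogen atoms. The reactant is a nitrone: the drawing gives N7 a formal plus charge and O1 a formal minus charge, and the molecule as a whole is neutral. O1 has N7 as its one neighbour. C8 is bound to N7 by a single bond and to the terminal alkyne carbon by a triple bond, and that terminal carbon holds one hydrogen. In the step, O1-C8 forms and N7-C8 breaks. At the transition state three of the four labelled atoms, O1, N7 and C8, form a ring, and C5 lies outside it. The product is an oxime ether with the new O1-C8 bond: O1 now bears N7 and C8, the ethynyl group stands on oxygen, and N7 and O1 carry no formal charge. In this class one molecule passes through the saddle point; its barriers here are measured from the minimum at the reactant end of the path, at B3LYP-D3(BJ)/def2-SVP, on that level's own geometries and harmonic frequencies, the gas ideal at 1 atm, 298.15 K. The Gibbs free energy of activation is the electronic barrier plus the changes in zero-point energy and thermal enthalpy, plus the entropy term, which is minus the temperature times the change in entropy. This step has an electronic barrier of 49.3 kcal/mol; in free energy it stands at 46.7 kcal/mol: a correction of -2.6 kcal/mol. A lone molecule gives up neither its translation nor much of its rotation on the way up, so the entropy term stays small: -0.3 kcal/mol. 137 steps of the class are counted: their median correction is -2.3 kcal/mol, and four of five run from -3.4 kcal/mol to -0.6 kcal/mol; this step's correction lies inside that range. A margin of 1.7 kcal/mol around the electronic barrier less 2.3 kcal/mol took in at least four in five of these steps: keep it for a further step. What the median correction gives here, 47.0 kcal/mol, misses the computed 46.7 kcal/mol by 0.3 kcal/mol: inside the margin.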